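Start with what sits on the reacting atoms in `C[S@:9](=[O:5])[C:6](C)(C)[CH2:3]CCC#N`. S9 carries a methyl group and the oxygen O5, and it is bonded to C6. C6 bears two methyl groups. Next door, C3 carries H3, a second hydrogen and a chain that ends in a cyano group. Now you can read the whole step as drawn: `C[S@:9](=[O:5])[C:6](C)(C)[CH2:3]CCC#N>>C[S:9][OH:5].C[C:6](C)=[CH:3]CCC#N`.

The step drawn here, read from left to right, is a sulfoxide syn elimination.

Which bonds have to change? H3-O5 forms, H3-C3 breaks and C6-S9 breaks, while C3-C6 rises to a double bond and S9-O5 drops to a single bond. What would you guess from these structures alone? The forecaster reasoned that the bond from S9 to the tertiary carbon C6 would be weak. It expected that weakness to bring the barrier down somewhat. It pictured H3 in flight between C3 and O5, and it expected H3 to stand closer to O5 than to C3. It reasoned that H3-O5 would have moved further towards its product bond order than H3-C3.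

So go to the saddle point. At the start of the path you have an H3-C3 distance of 1.10 Å at the reactant end of the path and a C6-S9 distance of 1.91 Å. The optimised structure at the saddle point has 1.30 Å for H3-O5 and 1.30 Å for H3-C3 and 2.51 Å for C6-S9 at the transition state. For comparison, the finished bond to hydrogen has an H3-O5 distance of 0.98 Å at the product end of the path.

The blind forecast of 1.28 Å for H3-O5 at the transition state was 0.02 Å too short, which counts as a hit. On the carbon side, the forecast of 1.38 Å for H3-C3 was 0.08 Å too long, which counts as a hit. Along the path H3-C3 and H3-O5 change together.

How far has each bond come? You need one convention here: the bond orders are of Wiberg's kind, in the IAO basis and the charges are IAO charges, at B3LYP-D3(BJ)/def2-SVP. H3-O5 has covered 47% of the way to its product bond order at the transition state, and H3-C3 has covered 48% of the way to its product bond order. Now the transfer of H3: the blind forecast that H3-O5 would be further along than H3-C3 at the transition state does not hold: H3-C3 and H3-O5 are about equally far along at the transition state. And the bond to sulfur? C6-S9 has covered 56% of the way to its product bond order at the transition state. What about the new double bond? The saddle point has C3-C6 with a bond order of 1.31.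

Where, then, does this saddle point lie between the two ends? On average the three forming and breaking bonds stand at 50% of their change in bond order. This is a central transition state, and the path runs in one stage.

Only now do you turn to energies, and they come with a convention of their own: unless the sentence names something else, read every energy as electronic energy at ωB97M-V/def2-TZVP on geometries from B3LYP-D3(BJ)/def2-SVP in the gas phase and every barrier as measured from the reactant at its lowest located minimum. How high is the climb? The calculation gives a 34.8 kcal/mol barrier above the reactant at its lowest located minimum, in electronic energy at ωB97M-V/def2-TZVP//B3LYP-D3(BJ)/def2-SVP in the gas phase. On that height, the blind forecast of 26.0 kcal/mol for the barrier in electronic energy above the reactant at its lowest located minimum at ωB97M-V/def2-TZVP//B3LYP-D3(BJ)/def2-SVP in the gas phase was 8.8 kcal/mol too low.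

And where does the step end? The two products stand at a reaction energy of 16.8 kcal/mol between the separate, relaxed molecules of the two sides, in electronic energy at ωB97M-V/def2-TZVP//B3LYP-D3(BJ)/def2-SVP in the gas phase.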